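`O=[S:7]1CCC1.N#Cc1ccc([C:3](=[O:2])[O:4][OH:5])cc1`

Student: How does O5 of the peracid end up on S7, and where does H5 go?

Tutor: Let us begin at the reactant end, with the reaction as drawn: `O=[S:7]1CCC1.N#Cc1ccc([C:3](=[O:2])[O:4][OH:5])cc1>>O=[S:7]1(=[O:5])CCC1.N#Cc1ccc([C:3]([OH:2])=[O:4])cc1`. The left-hand partner, `O=[S:7]1CCC1`, is a four-membered ring of S7 and three carbons, and S7 carries one oxygen. The other partner, `N#Cc1ccc([C:3](=[O:2])[O:4][OH:5])cc1`, is a benzene ring with a cyano group and, para to it, the carbon C3. C3 holds O2 by a double bond and O4 by a single bond. O4 is joined to O5, and O5 to H5, so a chain of two oxygens ends in the hydrogen. On the right-hand side S7 carries two oxygens, one of them O5, and the ring is still four-membered. The benzene ring and its cyano group are drawn alike on both sides. The former H5 stands on O2, and O4 is the doubly bonded oxygen on C3. Two bonds form, S7-O5 and H5-O2, and two break, O5-H5 and O5-O4. C3-O2 drops to a single bond, and O4-C3 rises to a double bond.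

As drawn, from left to right, this step is an oxidation of a sulfoxide to a sulfone by a peracid. The barrier is computed for the neutral sulfoxide and the neutral peracid in the gas phase, so it gives no rate, and this step alone does not show how a sulfoxide compares with its sulfide.

Now follow the atoms along the path. What follows is electronic energy at B3LYP-D3(BJ)/def2-SVP in the gas phase, with each barrier counted from the complex of the two partners, wherever nothing else is named. Bond orders are Wiberg bond orders in the IAO basis. Keep your eye on S7-O5 and O5-O4: at 3% of the stretch of the path in which the bonds change, the electronic energy at B3LYP-D3(BJ)/def2-SVP in the gas phase is 6.8 kcal/mol above the complex of the two partners, with S7-O5 at 2.43 Å (bond order 0.09), H5-O2 at 1.77 Å (0.09), O5-H5 at 0.99 Å (0.75), O5-O4 at 1.48 Å (0.88).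

Where does the transition state lie? The transition state is reached at 34% of the stretch of the path in which the bonds change. The climb to it comes out as a barrier of 12.1 kcal/mol above the complex of the two partners, in electronic energy at B3LYP-D3(BJ)/def2-SVP in the gas phase. Beside it stands a barrier of 20.6 kcal/mol above the complex of the two partners, in electronic energy at ωB97M-V/def2-TZVP//B3LYP-D3(BJ)/def2-SVP in the gas phase.

How far have the bonds come there? Judged by how far the bond changes have come at the transition state, 23% on average (under 40% early, over 60% late), the transition state is early; the per cent of the stretch says where it lies on the way, which is another measure. Which has come further at the transition state, O5-O4 or S7-O5? At the transition state, S7-O5 is less advanced than O5-O4.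

The path has a single stage. Do the bonds change together or one after the other? Along the path O5-O4 changes before S7-O5, and along the path S7-O5 changes before O5-H5. Placed on that stretch, O5-O4 is half changed at 37% of the stretch of the path in which the bonds change, and S7-O5 is half changed at 58% of that stretch. For the hydrogen, along the path H5-O2 and O5-H5 change together.

Now look at H5 and at the two oxygens O5 and O2: at 99% of the stretch of the path in which the bonds change, the electronic energy at B3LYP-D3(BJ)/def2-SVP in the gas phase is 30.9 kcal/mol below the complex of the two partners, with S7-O5 at 1.60 Å (bond order 1.01), H5-O2 at 1.05 Å (0.66), O5-H5 at 1.56 Å (0.19), O5-O4 at 2.34 Å (0.02). From the point at 99% of that stretch the energy has 33.0 kcal/mol yet to fall to the minimum at the product end of the path. The calculation gives a reaction energy of -63.9 kcal/mol between the minima at the two ends of the path, in electronic energy at B3LYP-D3(BJ)/def2-SVP in the gas phase. A basis as small as def2-SVP describes oxidised sulfur poorly. With the geometries unchanged, a better level, ωB97M-V/def2-TZVP, gives this step a reaction energy of -79.4 kcal/mol.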